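I begin with what the forecaster had in front of it: the structures, the bonds that change, the level and the medium, with no number of any kind. I lay out the same drawing: `[CH3:6][OH:3].CC(=O)OC[C:4](C1CC1)=[O:2]>>[CH2:6]=[O:3].CC(=O)OC[C@@H:4](C1CC1)[OH:2]`. The step drawn here, read from left to right, is an uncatalysed transfer of two hydrogens from an alcohol to a carbonyl group. Partner A is `[CH3:6][OH:3]`, which bears O3, H3, C6 and H6, and partner B is `CC(=O)OC[C:4](=[O:2])C1CC1`, which bears O2 and C4.

I read the labels before anything else. H6 leaves C6 and goes to C4. H3 leaves O3 and goes to O2. C6-O3 rises to a double bond. C4-O2 drops to a single bond. C4 bears a cyclopropyl ring of three carbons and a methylene that carries the ester group. That is all the drawing gives me, and I commit to nothing of my own here.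

Now the forecaster's line of thought. The forecaster pictured H6 moving as a hydride and H3 moving as a proton. The forecaster reasoned that no metal or acid would organise the transfer. It concluded that the step should be intrinsically costly. It expected partner A to be a poor source of hydride. It expected the exchange to run uphill, since the new carbonyl at C6 should be less stabilised than the old one at C4. The forecaster guessed a barrier from that reasoning. It expected H3 to sit between O3 and O2, slightly nearer O2. It expected H6 to have come a good way toward C4. The forecaster concluded that a step uphill should have a late transition state.

I go to the geometry and take the carbon side. The calculation has H6-C4 measuring 1.11 Å at the product end of the path and H6-C4 measuring 1.34 Å at the transition state. The forecast of 1.40 Å for H6-C4 was 0.06 Å too long, which counts as a hit. The bond that H6 leaves has H6-C6 measuring 1.11 Å at the reactant end of the path and H6-C6 measuring 1.34 Å at the transition state.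

Next comes the oxygen side. The optimised structure has H3-O2 measuring 0.97 Å at the product end of the path and H3-O2 measuring 1.17 Å at the transition state. The forecast of 1.25 Å for H3-O2 was 0.08 Å too long, which counts as a hit. The bond that H3 leaves has O3-H3 measuring 0.97 Å at the reactant end of the path and O3-H3 measuring 1.21 Å at the transition state.

Lengths alone leave open how far each bond has come, so I need bond orders and charges. Bond orders are Wiberg bond orders in the IAO basis and charges are IAO charges, at B3LYP-D3(BJ)/def2-SVP. The bond order of H6-C4 at the transition state, 0.46, and that of H3-O2, 0.46, are about the same. The bond order of H6-C6 at the transition state, 0.47, is larger than that of O3-H3, 0.41. Between the heavy atoms I find a C6-O3 bond order of 1.34 at the transition state and a C4-O2 bond order of 1.26.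

How far has each bond travelled? H6-C4 has made 49% of its change in bond order, and H6-C6 has made 50% of its change in bond order. H3-O2 has made 55% of its change in bond order, and O3-H3 has made 54% of its change in bond order. On average the four forming and breaking bonds stand at 52% of their change in bond order, with a synchronicity of 0.97 at the transition state. The blind forecast that the transition state would be late does not hold: the saddle point is central. The path runs in one stage, and along the path H3-O2 and H6-C4 change together.

Which way does the charge go? Partner A has given up 0.21 e of charge at the transition state, and partner B has taken up 0.21 e of charge at the transition state. On the carbon of partner A I find -0.17 e on C6 at the reactant end of the path and 0.01 e on C6 at the transition state. On the carbon of partner B I find 0.38 e on C4 at the reactant end of the path and 0.26 e on C4 at the transition state. Which orbital pair stands closer? The gap from the HOMO of partner B to the LUMO of partner A at B3LYP-D3(BJ)/def2-SVP, 8.4 eV, is larger than the gap from the HOMO of partner A to the LUMO of partner B at B3LYP-D3(BJ)/def2-SVP, 6.6 eV.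

Now the cost, and I fix the convention for it. The level is B3LYP-D3(BJ)/def2-TZVP//B3LYP-D3(BJ)/def2-SVP in the gas phase, the energies are given in electronic energy and a barrier is counted from the complex of the two partners, unless something else is named. I start from the complex, with a 34.6 kcal/mol barrier in electronic energy above the complex of the two partners at B3LYP-D3(BJ)/def2-SVP in the gas phase. Splitting the saddle point into its two partners, the 50.0 kcal/mol of electronic energy to distort partner A, the 19.0 kcal/mol of electronic energy to distort partner B and the electronic interaction energy of -46.4 kcal/mol between them add up to the barrier of 22.6 kcal/mol in electronic energy above the separated molecules at B3LYP-D3(BJ)/def2-SVP in the gas phase. The depth of the complex is no sharp number here: in a double-zeta basis close partners borrow each other's basis functions, and that lowers both the complex and the transition state by a few kcal/mol against the separated molecules. The path closes with a reaction energy that comes to 10.0 kcal/mol in electronic energy between the minima at the two ends of the path at B3LYP-D3(BJ)/def2-TZVP//B3LYP-D3(BJ)/def2-SVP in the gas phase.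

Last comes the climb from the complex, a 36.3 kcal/mol barrier in electronic energy above the complex of the two partners at B3LYP-D3(BJ)/def2-TZVP//B3LYP-D3(BJ)/def2-SVP in the gas phase. The blind forecast of 38.0 kcal/mol for the barrier in electronic energy above the complex of the two partners at B3LYP-D3(BJ)/def2-TZVP//B3LYP-D3(BJ)/def2-SVP in the gas phase was 1.7 kcal/mol too high, which counts as a hit.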